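`O=[C:2]=[CH:8]Cl.C[CH:7]=[O:3]>>C[C@@H:7]1[C@H:8](Cl)[C:2](=O)[O:3]1`

`O=[C:2]=[CH:8]Cl.FC(F)(F)[CH:7]=[O:3]>>O=[C:2]1[C@H:8](Cl)[C@H:7](C(F)(F)F)[O:3]1`

The two reactions shown share their class: either one, taken from left to right as drawn, is a [2+2] cycloaddition of a ketene with a carbonyl compound to a beta-lactone.

The left-hand side of both reactions holds the same ketene, `O=[C:2]=[CH:8]Cl`, in which C2 carries a double bond to its oxygen and a double bond to C8, and C8 carries the chlorine and one hydrogen. Beside it stands an aldehyde: `C[CH:7]=[O:3]` in the methyl member, `FC(F)(F)[CH:7]=[O:3]` in the trifluoromethyl member, each with C7 double-bonded to O3 and bearing one hydrogen. The right-hand side of each reaction is a single molecule, the beta-lactone `C[C@@H:7]1[C@H:8](Cl)[C:2](=O)[O:3]1` in the methyl member and `O=[C:2]1[C@H:8](Cl)[C@H:7](C(F)(F)F)[O:3]1` in the trifluoromethyl member. This molecule has a four-membered ring. The ring atoms, in sequence, are C2, C8, C7 and O3. In both reactions two bonds form, C8-C7 and C2-O3. None of the bonds between the reacting atoms is lost altogether: C8-C2 drops to a single bond, and C7-O3 drops to a single bond. The one group that is changed stands on C7, an atom whose bonds change: the methyl group in the methyl member, the trifluoromethyl group in the trifluoromethyl member. On the left-hand side the group is bonded to the aldehyde carbon C7; on the right-hand side it is bonded to the ring carbon C7, whose ring neighbours are C8 and O3.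

The structures of reactants and products were optimised once, at B3LYP-D3(BJ)/def2-SVP, and both levels use them; gas phase and electronic energy are common to the four reaction energies; either member's reaction energy is a difference between the separate, relaxed molecules of the two sides: right-hand side less left-hand side; lower means more negative or less positive, and a lower member is named only where the two differ by more than 1.0 kcal/mol. The methyl member's reaction energy at M06-2X/def2-TZVP amounts to -37.0 kcal/mol, the trifluoromethyl member's to -39.3 kcal/mol; the two differ by 2.3 kcal/mol, with the trifluoromethyl member the lower. At ωB97M-V/def2-TZVP, -38.1 kcal/mol is computed as the reaction energy of the methyl member, -40.4 kcal/mol as that of the trifluoromethyl member; the trifluoromethyl member's reaction energy is the lower of the two, by 2.3 kcal/mol. On paper, the trifluoromethyl member's reaction forwards and the methyl member's backwards add up to an exchange, whose energy is the trifluoromethyl member's reaction energy less the methyl member's. The step from M06-2X/def2-TZVP to ωB97M-V/def2-TZVP changes the reaction energy of the methyl member by -1.1 kcal/mol and that of the trifluoromethyl member by -1.1 kcal/mol: the difference stays at -2.3 kcal/mol, the same to the tenth. In this class, where 461 pairs of 357 reactions are counted, one reaction energy shifts by 1.6 kcal/mol and a pair's difference by 0.3 kcal/mol (median sizes); in eight pairs out of ten the difference changes by 0.5 kcal/mol at most; ranking is possible at M06-2X/def2-TZVP for 388 pairs: at ωB97M-V/def2-TZVP the ranking comes out the same in 384, opposite in none, too close to call in 4; this pair was itself counted for the class. For one more pair from the class, carry the difference at M06-2X/def2-TZVP over unchanged; eight times out of ten the difference at ωB97M-V/def2-TZVP lies within 0.5 kcal/mol of that; of the 388 ranked pairs the ranking survives in 384; a difference changes by 0.3 kcal/mol in the median, a reaction energy on its own shifts by 1.6 kcal/mol: at least twice as much; agreement between the two settings is counted; the accuracy of either level is a separate matter. In this pair the difference is the same to the tenth at both settings, within the rule's 0.5 kcal/mol; the trifluoromethyl member stays the lower member, at M06-2X/def2-TZVP and at ωB97M-V/def2-TZVP.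

How often such an estimate holds was counted on some computed cases of the class; for further cases it may hold less often.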